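The forecaster thought at once of one nitrogen doing two jobs. I write the reaction out so I can see what it had in view: `NC[N:7]=[O:2].C[CH2:9][O:3][CH3:8]>>[O:3]=[CH2:8].C[CH2:9][N@H+:7](CN)[O-:2]`. The reactants are `NCN=O` and `CCOC`. The products are `C=O` and `CC[N@@H+]([O-])CN`.

I read the drawn structures for myself. N7-C9 forms. N7-H8 forms. C9-O3 breaks. C8-H8 breaks. That makes four bonds that form or break. The reacting atoms N7, C9, O3, C8 and H8 close a ring of five atoms at the saddle point. In the product N7 carries a formal positive charge and O2 a formal negative one.

Now the forecaster's reasoning, kept short. The forecaster pictured a compact cyclic arrangement that would be geometrically awkward. It reasoned that four bonds changing at once should cost a great deal of energy. The forecaster judged the nitroso nitrogen a weak nucleophile. The forecaster judged the ether oxygen a poor leaving group from an alkyl carbon. It thought that the product side would give no compensation, because a charge-separated product should be poorly stabilised in the gas phase. It therefore expected a step that costs energy overall. The forecaster inferred that such a step should have a saddle point of product character. It expected the bond from the ethyl carbon to the oxygen to be stretched beyond a normal single bond. It expected the hydrogen to sit close to the nitrogen.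

I turn to the geometry. The calculation gives lengths of 1.55 Å for N7-H8 and 2.23 Å for N7-C9 and 1.20 Å for C8-H8 and 2.15 Å for C9-O3 at the transition state.

Lengths alone do not tell me each bond's share of its change. I need bond orders, and a convention for them: by bond order is meant the Wiberg bond order in the IAO basis, by charge the IAO charge, at B3LYP-D3(BJ)/def2-SVP on the data set's geometries. For the two bonds that break, the calculation says that the bond order of C9-O3 at the transition state, 0.40, is smaller than that of C8-H8, 0.66. For the two bonds to nitrogen, it says that the bond order of N7-H8 at the transition state, 0.24, is smaller than that of N7-C9, 0.33. Next I ask for shares of the change. On the bond to the leaving oxygen: C9-O3 has made 59% of its change in bond order at the transition state. On the hydrogen's new bond: N7-H8 has made 28% of its change in bond order. On the hydrogen's two bonds side by side: at the transition state, C8-H8 and N7-H8 are about equally far along. On the carbon's two bonds side by side: at the transition state, C9-O3 is further along than N7-C9. Over the set of four: on average the four forming and breaking bonds stand at 39% of their change in bond order at the transition state.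

I look at the formaldehyde fragment as well. The calculation gives C8-O3 with a bond order of 1.26, and a charge of -0.48 e on O3.

Now the energies. I fix the convention: the level is B3LYP-D3/TZVP in the gas phase and the energies are given in electronic energy, unless something else is named; a barrier is counted from the separate reactants, each as the data set optimised it on its own. The RGD1 data set reports no path followed from this saddle point at a DFT level; it assigned the saddle point to this reaction with a trained classifier; the energies, at B3LYP-D3/TZVP, are the set's own, and the bond orders and charges are ours, at B3LYP-D3(BJ)/def2-SVP on the set's geometries.

How high is the climb? The calculation gives a 68.3 kcal/mol barrier in electronic energy at B3LYP-D3/TZVP in the gas phase (above the separate reactants, each as the data set optimised it on its own). How do the two sides compare? The calculation gives a 1.0 kcal/mol reaction energy in electronic energy at B3LYP-D3/TZVP in the gas phase (between the molecules of the two sides, each as the data set optimised it on its own). And the way back? The calculation gives a 67.3 kcal/mol reverse barrier in electronic energy at B3LYP-D3/TZVP in the gas phase (above the separate products, each as the data set optimised it on its own).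

I go through the items one at a time. On the barrier: the blind forecast of 55.0 kcal/mol for the barrier in electronic energy at B3LYP-D3/TZVP in the gas phase (above the separate reactants, each as the data set optimised it on its own) came out 13.3 kcal/mol too low. On the character of the saddle point: the blind forecast that the transition state would be late does not hold: this is an early transition state. On the hydrogen's distance to nitrogen: the blind forecast of 1.35 Å for N7-H8 at the transition state came out 0.20 Å too short. On the breaking bond at the ethyl carbon: the forecast of 2.05 Å for C9-O3 came out 0.10 Å too short, which counts as a hit. A second calculation, at the more reliable ωB97M-V/def2-TZVP//B3LYP-D3(BJ)/def2-SVP and with each molecule at its lowest located minimum, gives this step a forward barrier of 81.9 kcal/mol.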